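In `C/[C:6](N)=[CH:3]/[CH2:1][CH:2](O)[OH:4]` the carbon C2 carries two hydroxyl groups, one of them made of O4 and H4, and is joined through the methylene carbon C1 to an alkene. The alkene carbon C3 bears a hydrogen, while its partner C6 bears a methyl group and an amino group. The products are `O[CH:2]=[O:4]` and `C[CH:6](N)[CH:3]=[CH2:1]`, so the chain is cut between the carbon with the two hydroxyl groups and the methylene carbon. Reading the two sides against each other gives the list of changes. C6-H4 forms and O4-H4 breaks, which moves the hydroxyl hydrogen to the substituted alkene carbon. C2-C1 breaks and releases the two fragments. C2-O4 rises to a double bond, which gives the carbonyl group of the acid. C1-C3 rises to a double bond, while C6-C3 drops to a single bond, so the alkene is relocated to the end of the chain and C6 becomes a saturated carbon carrying the methyl group, the amino group and the former H4. The atoms C6, C3, C1, C2, O4 and H4 take part, and at the saddle point the reacting atoms form a ring of six atoms.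

The saddle point and the minima on both sides of it were optimised at one level only, and every other level enters as a single point on those geometries. Two questions are open. How high is the barrier of this fragmentation at the level of the geometries, and what do the other levels give for the same saddle point? For the energies a convention is needed: the level is B3LYP-D3(BJ)/def2-SVP in the gas phase and the energies are given in electronic energy, unless something else is named; a barrier is counted from the minimum at the reactant end of the path. For the barrier, on the geometries optimised at B3LYP-D3(BJ)/def2-SVP, the saddle point's and those of the minima on both sides, the barrier in electronic energy above the minimum at the reactant end of the path in the gas phase comes to 45.8 kcal/mol at B3LYP-D3(BJ)/def2-SVP, 52.6 kcal/mol at M06-2X/def2-TZVP and 53.6 kcal/mol at ωB97M-V/def2-TZVP.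

The energy balance between the two ends of the path is a separate question. The geometry's own level yields a -3.2 kcal/mol reaction energy in electronic energy between the minima at the two ends of the path at B3LYP-D3(BJ)/def2-SVP in the gas phase. The first single-point level returns a 1.7 kcal/mol reaction energy in electronic energy between the minima at the two ends of the path at M06-2X/def2-TZVP//B3LYP-D3(BJ)/def2-SVP in the gas phase. The second single-point level has a 0.3 kcal/mol reaction energy in electronic energy between the minima at the two ends of the path at ωB97M-V/def2-TZVP//B3LYP-D3(BJ)/def2-SVP in the gas phase.

What remains is the difference of each barrier from that of the geometry's own level, taken in the same order of levels. For the first of them, set against B3LYP-D3(BJ)/def2-SVP, M06-2X/def2-TZVP//B3LYP-D3(BJ)/def2-SVP raises the barrier, counted from the minimum at the reactant end of the path, by 6.8 kcal/mol, both in electronic energy in the gas phase. For the second, set against B3LYP-D3(BJ)/def2-SVP, ωB97M-V/def2-TZVP//B3LYP-D3(BJ)/def2-SVP raises the barrier, counted from the minimum at the reactant end of the path, by 7.8 kcal/mol, both in electronic energy in the gas phase.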